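`C[C:9]#[N+:7][C-:4](c1ccoc1)[CH:1]=[CH2:5]>>C[C:9]1=[N:7][C:4](c2ccoc2)=[CH:1][CH2:5]1`

`CO[C-:4]([CH:1]=[CH2:5])[N+:7]#[C:9]C>>CO[C:4]1=[CH:1][CH2:5][C:9](C)=[N:7]1`

As drawn, from left to right, either reaction is a 1,5-electrocyclisation of a C-vinyl nitrile ylide.

What stays the same in the 3-furyl member and the methoxy member is an open chain of five atoms, read from the vinyl end: C5, C1, C4, N7, C9, with a methyl group on C9. C5 is the terminal methylene carbon, double-bonded to C1. C4 carries the formal minus charge and N7 the formal plus charge, and N7 is triple-bonded to C9. One new bond forms, C9-C5, and it closes the chain on itself. No bond breaks outright. C1-C5 drops to a single bond and C4-C1 rises to a double bond. N7 and C9 are drawn with a triple bond on the left and a double bond on the right.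

The one change is the group on C4: a furan ring joined through a ring carbon in the 3-furyl member, and a methoxy group joined through its oxygen in the methoxy member. C4 is neither end of the new bond. It stands mid-chain, two bonds from C5 and two from C9, and it is one end of C4-C1.

Each product is a neutral five-membered ring with one nitrogen. In it, C9 keeps the methyl group and is double-bonded to N7, C5 is a ring methylene, and C4 keeps the varied group.

For either member a barrier is the height above the reactant at its lowest located minimum; each structure is the one optimised in the gas phase, with the solvent model added by a single-point calculation; no lower barrier is named where the two lie within 1.0 kcal/mol; the kind of energy and the level stay the same throughout: electronic energy, at B3LYP-D3(BJ)/def2-SVP.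

For the 3-furyl member the barrier in the gas phase is 11.8 kcal/mol, for the methoxy member it is 10.1 kcal/mol: the two lie 1.7 kcal/mol apart, and the methoxy member has the lower barrier.

In a conductor-like polarizable continuum model of toluene one finds a barrier of 11.6 kcal/mol for the 3-furyl member and of 10.0 kcal/mol for the methoxy member: the two lie 1.6 kcal/mol apart, and the methoxy member has the lower barrier.

Between the gas phase and the conductor-like model of toluene the two barriers move by -0.2 kcal/mol (the 3-furyl member) and -0.1 kcal/mol (the methoxy member); with its sign, as the methoxy member's barrier less the 3-furyl member's, the gap reads -1.7 kcal/mol and then -1.6 kcal/mol: a move of 0.1 kcal/mol.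

Among 117 counted pairs that 104 reactions of the class form, the same change of medium moves a barrier by 0.2 kcal/mol in the median and a pair's gap by 0.1 kcal/mol, sizes without sign; eight of ten gaps move by 0.3 kcal/mol or less; where the gap is called in the gas phase, in 58 pairs, the order holds in the conductor-like model of toluene in 54, turns in none and is too close to call in 4; the count takes in this pair too.

When a further pair of the class is taken up, the gap in the gas phase carries over to the conductor-like model of toluene as it is, within 0.3 kcal/mol in eight cases of ten; a single barrier is another matter: its median move, 0.2 kcal/mol, is at least twice the gap's, 0.1 kcal/mol; these numbers leave aside how near the continuum model comes to the truth.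

Worked on this pair: a move of 0.1 kcal/mol, within the allowance of 0.3 kcal/mol; the pair's order holds: the methoxy member has the lower barrier in the gas phase and in the conductor-like model of toluene.

How often such an estimate holds was counted on some computed cases of the class; for further cases it may hold less often.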